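`[N-:8]=[N+:5]=[O:9].CC(=O)O[CH:2]=[C:6](C)C`

C2 carries one hydrogen and the oxygen of an acetoxy group; C6, its partner across the alkene double bond, carries two methyl groups. Facing them is a chain of three atoms, with N8 at one end, O9 at the other and N5 in the middle: `[N-:8]=[N+:5]=[O:9].CC(=O)O[CH:2]=[C:6](C)C>>CC(=O)O[C@@H:2]1[N:8]=[N:5][O:9][C:6]1(C)C`. The step drawn here, read from left to right, is a 1,3-dipolar cycloaddition of nitrous oxide to an alkene.

Note for later: in the chain as drawn, N8 has a formal negative charge, N5 has a formal positive charge, and N5 is double-bonded to both ends. Two bonds form. O9-C6 ties the oxygen end to the carbon with the two methyl groups, and N8-C2 ties the nitrogen end to the carbon with the acetoxy group. C6-C2 drops to a single bond, and O9-N5 drops to a single bond. New in the product, `CC(=O)O[C@@H:2]1[N:8]=[N:5][O:9][C:6]1(C)C`, is a five-membered ring: C2 now also bears N8 and is a stereocentre in the drawing, C6 now also bears O9, and the formal charges are gone.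

On geometries from B3LYP-D3(BJ)/def2-SVP throughout: electronic energies in the gas phase, with barriers from the separated molecules. The barrier of this step: 33.4 kcal/mol at M06-2X/def2-TZVP; 30.0 kcal/mol at ωB97M-V/def2-TZVP; the move, -3.4 kcal/mol. Its class, 79 steps computed alike, has a median of -3.1 kcal/mol for that change, with eight of ten from -3.5 kcal/mol to -2.7 kcal/mol: this step lies inside that span. What carries over to a next step computed alike is the barrier at M06-2X/def2-TZVP plus the class's median, with an allowance of 0.4 kcal/mol, as an estimate of the barrier at ωB97M-V/def2-TZVP: of the steps counted, eight of ten or more bear that out. With nothing added this step's barriers at M06-2X/def2-TZVP and at ωB97M-V/def2-TZVP lie 3.4 kcal/mol apart; the class's median added gives a sum of 30.3 kcal/mol, 0.3 kcal/mol away: within the allowance. This step belongs to the 79 steps counted.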